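Which bonds change in `C[C@@H:9]1[CH:6]=[C:3](c2cccc(F)c2)[CH2:4][N:8]=[N:1]1>>C/[CH:9]=[CH:6]/[C:3](c1cccc(F)c1)=[CH2:4].[N:8]#[N:1]`, and what barrier does the calculation give for this step?

Two bonds have to break, C9-N1 and C4-N8, and what has to be made is bond order: C9-C6 rises to a double bond, C3-C4 rises to a double bond and N8-N1 rises to a triple bond, while C6-C3 drops to a single bond. The step drawn here, read from left to right, is a retro-Diels-Alder loss of dinitrogen from a 3,6-dihydropyridazine to a diene.

Now take the reactant on its own, `C[C@@H:9]1[CH:6]=[C:3](c2cccc(F)c2)[CH2:4][N:8]=[N:1]1`. Its ring has six atoms: going around, they are C9, C6, C3, C4, N8 and N1, with N1 bonded back to C9. The ring holds two double bonds, one between C6 and C3, the other between N8 and N1. C9 is a stereocentre: besides its two ring bonds it bears a methyl group and one hydrogen. C6 bears one hydrogen. C3 carries the aryl group, a phenyl ring with fluorine in the meta position. C4 is a methylene group lying between C3 and N8. The two nitrogens carry nothing beyond their ring bonds. C9 and C4 are the two carbons attached to nitrogen, and they stand at the two ends of the chain of four ring carbons.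

Breaking the two carbon-nitrogen bonds opens the ring and gives two molecules. N8 and N1 leave as dinitrogen, `N#N`. The carbons remain as the open-chain diene `[CH2:4]=[C:3](/[CH:6]=[CH:9]/C)c1cccc(F)c1`: C9 now bears its methyl group and one hydrogen in a trans double bond to C6, and C4 is a terminal methylene doubly bonded to C3, which keeps the fluorophenyl group.

Geometries from B3LYP-D3(BJ)/def2-SVP; on them electronic energies in the gas phase, barriers from the reactant at its lowest located minimum. 9.0 kcal/mol at B3LYP-D3(BJ)/def2-SVP, 12.3 kcal/mol at ωB97M-V/def2-TZVP: this step's barrier moves by +3.3 kcal/mol between the two. The 326 steps of its class computed alike show +3.3 kcal/mol in the median for that change, eight of ten between +2.5 kcal/mol and +4.4 kcal/mol: this step lies inside that span. Add the class's median to a barrier at B3LYP-D3(BJ)/def2-SVP: in eight of ten or more of these steps the sum lay within 1.1 kcal/mol of the barrier at ωB97M-V/def2-TZVP; on a next step of the class allow for as much. Tried on this step: 12.3 kcal/mol expected, 12.3 kcal/mol found at ωB97M-V/def2-TZVP: off by 0.0 kcal/mol, inside the allowance.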